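At the reactant end of the path stand two ketenes, one bare and one carrying two methyl groups, and the reaction as drawn is `C=[C:3]=[O:6].C[C:7](C)=[C:2]=O>>C=[C:3]1[O:6][C:2](=O)[C:7]1(C)C`. In the bare ketene a terminal methylene is double-bonded to C3, and C3 is double-bonded to O6. In the other ketene C7 bears both methyl groups and is double-bonded to C2, and C2 is double-bonded to its own oxygen. So C3 and C2 each stand between two double bonds.

The step drawn here, read from left to right, is a [2+2] cycloaddition of two ketenes to a 4-alkylidene beta-lactone (the diketene type).

Reading across the arrow, each new bond joins an atom of one ketene to an atom of the other. Two bonds form: C7-C3 and C2-O6. C7-C2 drops to a single bond, and C3-O6 drops to a single bond. The product has a ring of four atoms, C3, O6, C2 and C7. The methylene stays outside this ring on C3, the carbonyl oxygen stays on C2, and both methyl groups stay on C7.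

Two questions are open. Where along the path does the transition state lie, and how high is it? And do C7-C3 and C2-O6 change together, or one after the other?

The two pairs of atoms to watch are C7 with C3 and C2 with O6, and for each pair there is a length and a bond order to read. The bond orders are of Wiberg's kind, in the IAO basis. What follows is electronic energy at B3LYP-D3(BJ)/def2-SVP in the gas phase wherever nothing else is named, with each barrier counted from the complex of the two partners.

Take the pairs at the opening of the stretch that matters here. 2% into the stretch of the path in which the bonds change, the electronic energy at B3LYP-D3(BJ)/def2-SVP in the gas phase stands at 7.9 kcal/mol above the complex of the two partners; C7-C3 is 2.43 Å long (bond order 0.10), C2-O6 is 2.76 Å long (0.02).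

The next place to look is the top of the climb. Where does it come? The transition state comes at 42% of the stretch of the path in which the bonds change. Judged by how far the bond changes have come, the transition state is early.

How high is that top? In the calculation the climb comes out as a 21.7 kcal/mol barrier in electronic energy above the complex of the two partners at B3LYP-D3(BJ)/def2-SVP in the gas phase. Beside it stands a 21.1 kcal/mol barrier in electronic energy above the complex of the two partners at ωB97M-V/def2-TZVP//B3LYP-D3(BJ)/def2-SVP in the gas phase.

Which of the two new bonds has come further at that saddle point? At the transition state, C2-O6 is less advanced than C7-C3.

That leaves the second question, which concerns the whole path and the two pairs of atoms across it. How many stages are there? Along the path the bonds change in one stage. And what is the sequence within it? Along the path C2-O6 lags behind C7-C3. Where on the stretch does each bond pass the middle of its change? C7-C3 reaches half of its change at 33% of the stretch of the path in which the bonds change; C2-O6 reaches half of its change at 70% of that stretch.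

One more look at the same two pairs of atoms belongs at the close of the stretch, where the ring atoms C3, O6, C2 and C7 are all linked. 100% into the stretch of the path in which the bonds change, the electronic energy at B3LYP-D3(BJ)/def2-SVP in the gas phase stands at 11.6 kcal/mol below the complex of the two partners; C7-C3 is 1.51 Å long (bond order 0.95), C2-O6 is 1.44 Å long (0.91).

At 100% of that stretch the path is not yet at its end: the energy there lies 15.1 kcal/mol above the minimum at the product end of the path. The calculation gives a reaction energy in electronic energy between the minima at the two ends of the path at B3LYP-D3(BJ)/def2-SVP in the gas phase that comes to -26.7 kcal/mol.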